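At the reactant end of the path, with every bond still as drawn, the structure is the one on the left of this scheme: `Clc1cccc(C/[CH:3]=[O+:9]/[BH3-:8])c1>>Clc1cccc(C[CH2:3][O:9][BH2:8])c1`. As drawn, from left to right, this step is a hydride shift from boron to carbon in the Lewis adduct of a borane and a carbonyl compound.

Take the left side atom by atom. The carbonyl carbon, C3, carries one hydrogen and a methylene group, and a double bond joins it to O9. O9 bears the formal positive charge and is bonded on its other side to the boron atom, B8. B8 bears the formal negative charge and carries three hydrogens, one of which is named H8. In this drawing H8 is bonded to B8 alone, and B8 is bonded to O9 and to hydrogen, with no bond to C3. Oxygen thus links the borane unit to the carbonyl carbon.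

The remaining groups lie beyond C3. The methylene group on C3 leads to a benzene ring, and that ring carries a chlorine atom meta to the side chain. The chlorine therefore stands on the ring, with the ring and the methylene group between it and the reacting atoms. C3 bears no substituent other than its hydrogen, the methylene group and O9, and the boron atom bears no substituent other than hydrogen and O9.

Now compare the right side. H8 has changed partners, and it is bonded to C3 there. In the language of the drawn bonds, H8-C3 forms and B8-H8 breaks, so one bond forms and one breaks. C3-O9 drops to a single bond. C3 now carries two hydrogens, the former H8 and the one it had at the start, along with the methylene group and O9. O9 remains bonded to the boron atom, which now carries two hydrogens. Both formal charges of the left side are gone, and the drawn product is neutral at every atom. The reacting atoms are therefore C3, O9, B8 and H8. The chlorine, the ring and the methylene group keep their bonds as drawn at both ends of the path.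

At B3LYP-D3(BJ)/def2-SVP in the gas phase: electronic energies, counted from the minimum at the reactant end of the path; a bond's progress is the share made of its change in Wiberg bond order between the path's two ends. The barrier comes to 15.3 kcal/mol, the reaction energy to -38.7 kcal/mol. The saddle point has H8-C3 at 2.12 Å (bond order 0.05) and B8-H8 at 1.24 Å (bond order 0.89). At the saddle point the two forming and breaking bonds have come 5% of their way on the mean; its class, 85 steps computed alike, has a median of 10%, with eight of ten from 4% to 14%: this step lies at the lower edge of that span, within a point of its end. Halved at the median of their reaction energies, -37.5 kcal/mol, these steps show a median of 12% at the saddle points of the more downhill half and of 10% in the other half: 2 points apart, the more downhill half the further along, but step by step the tie is weak (a correlation of -0.16 between reaction energy and progress; short of -0.50): in this class the two halves do not part clearly; this step is of the more downhill half. Its class beside two others computed alike, in the order of their median reaction energies; each gives that median and the median of how far the bonds have come at the saddle points: this step's class, 85 steps: -37.5 kcal/mol, 10%; a 4 pi electrocyclic ring closure of a pentadienyl cation, 55 steps: -19.9 kcal/mol, 29%; a 1,5-electrocyclisation of a vinyldiazo compound to a 3H-pyrazole, 70 steps: -2.4 kcal/mol, 41%. In this step's class the bonds have come within 6 points of the class's median in eight of ten or more of the steps: so much to allow for on a next step of the class. At the more reliable ωB97M-V/def2-TZVP the median reaction energy for the 1,5-electrocyclisation of a vinyldiazo compound to a 3H-pyrazole would be about -9 kcal/mol in place of -2.4 kcal/mol.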